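Notes to self, structures first: `O=[S:3]1(=O)[CH2:4][CH:2]=[CH:1][C:10](Oc2ccccc2)=[CH:7][CH2:5]1>>O=[S:3]=O.c1ccc(O/[C:10](=[CH:1]/[CH:2]=[CH2:4])[CH:7]=[CH2:5])cc1`.

On first sight the forecaster pictured sulfur dioxide leaving in one motion while the ring opened into a triene.

Reading the drawing before anything else: the ring has seven atoms, S3, C4, C2, C1, C10, C7 and C5. S3 carries two oxygens and is bonded to the methylene carbons C4 and C5. C2 and C1 share one ring double bond, C10 and C7 share the other, and C10 bears the phenoxy group. Two bonds break, C4-S3 and C5-S3, and no bond forms as drawn. Along the carbon chain the double bonds shift. C4-C2 rises to a double bond, and so do C1-C10 and C7-C5. C2-C1 drops to a single bond, and so does C10-C7.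

The step drawn here, read from left to right, is a cheletropic loss of sulfur dioxide from a 2,7-dihydrothiepine 1,1-dioxide to a hexa-1,3,5-triene whose middle double bond is cis along the chain.

The forecaster argued that a seven-membered ring should give up sulfur dioxide more easily than a five-membered counterpart. It expected entropy to help already at the transition state, with the sulfur fragment loosening there. The forecaster thought the phenoxy group on C10 would act as a mild pi donor conjugated toward C7. It reasoned that density developing at C5 could spread through C7 and C10 onto the ether oxygen, an idea that holds for positive charge or spin but not for excess electron density. C4-S3 would have no such donor on its side and should stretch somewhat less. The forecaster concluded that C5-S3 would be the longer of the two bonds at the transition state. The forecaster judged that the transition state would be central in its bonds and in its carbon frame. The forecaster guessed one value for the barrier and one length for each breaking bond.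

Now the calculation, starting with the shape of the path. Here the path runs in one stage, and the saddle point has a single imaginary frequency of 230i cm-1.

How high is that saddle point? For the convention, barriers are counted from the reactant at its lowest located minimum; unless something else is named they are given in free energy (harmonic, 1 M), in the gas phase, at ωB97M-V/def2-TZVP//B3LYP-D3(BJ)/def2-SVP. For the climb from `O=S1(=O)CC=CC(Oc2ccccc2)=CC1`, the calculation gives a barrier in free energy (harmonic, 1 M) above the reactant at its lowest located minimum at ωB97M-V/def2-TZVP//B3LYP-D3(BJ)/def2-SVP in the gas phase that comes to 32.3 kcal/mol. The blind forecast of 28.0 kcal/mol for the barrier in free energy (harmonic, 1 M) above the reactant at its lowest located minimum at ωB97M-V/def2-TZVP//B3LYP-D3(BJ)/def2-SVP in the gas phase came out 4.3 kcal/mol too low. Across the whole step, the balance comes to a reaction energy of 3.6 kcal/mol in free energy (harmonic, 1 M) between the separate, relaxed molecules of the two sides at ωB97M-V/def2-TZVP//B3LYP-D3(BJ)/def2-SVP in the gas phase.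

Geometry next, one breaking bond at a time. The optimised reactant has C4-S3 at 1.85 Å at the reactant end of the path, and the saddle point has C4-S3 at 2.22 Å at the transition state. The forecast of 2.30 Å for C4-S3 came out 0.08 Å too long, which counts as a hit.

On the other side of S3, the optimised reactant has C5-S3 at 1.85 Å at the reactant end of the path, and the saddle point has C5-S3 at 2.55 Å at the transition state. The forecast of 2.45 Å for C5-S3 came out 0.10 Å too short, which counts as a hit.

Lengths give the positions of the atoms, so the bonding itself needs its own measure. For that, charges are IAO charges and bond orders are Wiberg bond orders in the IAO basis, at B3LYP-D3(BJ)/def2-SVP. The two bonds to sulfur carry a C4-S3 bond order of 0.36 at the transition state and a C5-S3 bond order of 0.18. The three bonds drawn double in the triene carry a C4-C2 bond order of 1.41, a C1-C10 bond order of 1.40 and a C7-C5 bond order of 1.62. The two drawn double in the ring carry a C2-C1 bond order of 1.39 and a C10-C7 bond order of 1.24.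

What about the charges on the atoms that part company? At the sulfur centre the calculation has a charge of 1.90 e on S3 at the reactant end of the path and a charge of 1.46 e on S3 at the transition state. One methylene carbon shows a charge of -0.44 e on C4 at the reactant end of the path and a charge of -0.37 e on C4 at the transition state. The other methylene carbon shows a charge of -0.44 e on C5 at the reactant end of the path and a charge of -0.28 e on C5 at the transition state.

Which motion makes up the imaginary mode? C4-S3 makes up 63% of the stretching of the two breaking bonds in the imaginary mode, and C5-S3 makes up 37% of the stretching of the two breaking bonds in the imaginary mode.

Finally, how far along the way is the saddle point? C4-S3 has covered 56% of the way to its product bond order at the transition state, and C5-S3 has covered 75% of the way to its product bond order. At the transition state, C5-S3 is further along than C4-S3. The two breaking bonds have made 65% of their change in bond order on average at the transition state. The blind forecast that the transition state would be central does not hold: this is a late transition state.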